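The question is how high the barrier of this step lies and what lengths its two breaking bonds reach at the transition state. The forecaster could see the structures and the bonds that change, and it could see no number of the calculation. The step as drawn is `[CH2:7]1C[C@H](Cc2ccc(cc2)OC(F)(F)F)CC[C@@:2]1(Cc1noc(c1)-c1cn[nH]c1)[O:9][C:3](=[O:5])C>>[C:3](C)(=[O:9])[OH:5].c1c(-c2onc(c2)C[C:2]2=[CH:7]C[C@@H](CC2)Cc2ccc(cc2)OC(F)(F)F)cn[nH]1`.

In kind, the step is a loss of acetic acid from an acetate.

In the reactant O9 joins C3 to the ring carbon C2, and H7 sits on the neighbouring ring carbon C7. Across the step O5-H7 forms, O9-C2 breaks and C7-H7 breaks. In the products C2-C7 is a double bond, C3-O5 has dropped to a single bond, and O9 is the carbonyl oxygen of acetic acid.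

The forecaster pictured a cyclic transition state in which O5 would remove H7 from C7 as O9-C2 broke. It reasoned that carbon-oxygen cleavage would run ahead of proton transfer. The forecaster thought the transition state would resemble a tight ion pair of a carbocation-like C2 and an acetate-like unit. The forecaster argued that three alkyl attachments would stabilise the positive charge on C2. The forecaster judged the isoxazolylmethyl group mildly electron-withdrawing, so it should slightly counteract this stabilisation. In the gas phase that separation of charge would get no help, and the forecaster expected this to push the barrier up. Flattening C2 should cost some ring distortion. The forecaster reasoned that ionisation at the tertiary centre would dominate, and it expected O9-C2 to be stretched accordingly. It expected C7-H7 to be only partly broken, with H7 closer to C7 than to O5.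

The coordinates and energies stem from a neural network potential named OrbMol v2. The potential stands in for ωB97M-V/def2-TZVPD. The electronic energies were corrected by a small network taught on related steps at the potential's target DFT level. Gas-phase electronic energy is meant, measured from the minimum on the reactant side.

This step has a 5.1 kcal/mol reaction energy, from start to end of the path, the products lying together as one complex. For the climb itself the computation yields a 42.6 kcal/mol barrier. The blind forecast of 40.0 kcal/mol for the barrier was 2.6 kcal/mol too low. The barrier belongs to a single initial conformer.

Now the bonds at the saddle point. Bond orders are of Wiberg's kind, taken from GFN2-xTB. The acetate unit shows a C3-O5 bond order of 1.44 at the transition state and a C3-O9 bond order of 1.49. The ring bond has a C2-C7 bond order of 1.31. The forming bond to the hydrogen carries an O5-H7 bond order of 0.23, and its geometry has O5-H7 measuring 1.48 Å in the transition state.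

The bond from the ring to the acetate shows an O9-C2 bond order of 0.19. The optimised structures give O9-C2 measuring 1.47 Å at the path's start and O9-C2 measuring 2.25 Å at the saddle point. The forecast of 2.30 Å for O9-C2 proved 0.05 Å too long.

The carbon-hydrogen bond at C7 comes out with a C7-H7 bond order of 0.58. Its two structures have C7-H7 measuring 1.09 Å at the start of the path and C7-H7 measuring 1.22 Å in the transition structure. The forecast of 1.27 Å for C7-H7 was 0.05 Å too long. The electronic energies include no zero-point energy, and a hydrogen moves in this step.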